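In `C/[N+:4]([O-:3])=[CH:7]/c1cccs1.C[C:5]#[C:8]C=O>>C[N:4]1[O:3][C:5](C)=[C:8](C=O)[C@@H:7]1c1cccs1`, two molecules stand on the left. In the molecule with the thiophene ring, N4 carries a methyl group and O3 and is joined by a double bond to C7. C7 carries one hydrogen and the thiophene ring. N4 bears the formal positive charge and O3 the formal negative charge. In the other molecule, C5 and C8 are joined by a triple bond. C5 carries a methyl group, and C8 carries an aldehyde group.

Which bonds must change to reach the right side? There, C7 is bonded to C8 and O3 is bonded to C5, so two new bonds close a five-membered ring of N4, O3, C5, C8 and C7. C7-N4 drops to a single bond. C8-C5 is drawn triple on the left and double on the right. Each substituent stays on its atom. At the transition state, the reacting atoms form a ring of five atoms.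

As drawn, from left to right, this step is a 1,3-dipolar cycloaddition of a nitrone to an alkyne.

How high is the saddle point between the two ends of this step? What follows is electronic energy at ωB97M-V/def2-TZVP on geometries from B3LYP-D3(BJ)/def2-SVP in the gas phase, with each barrier counted from the complex of the two partners, wherever nothing else is named. The saddle point of this step carries a 20.5 kcal/mol barrier in electronic energy above the complex of the two partners at ωB97M-V/def2-TZVP//B3LYP-D3(BJ)/def2-SVP in the gas phase.

Is that the one figure this saddle point can carry? With the saddle point and the minima on both sides kept as optimised at B3LYP-D3(BJ)/def2-SVP, the barrier in electronic energy above the complex of the two partners in the gas phase comes to 20.7 kcal/mol at B3LYP-D3(BJ)/def2-SVP, 21.4 kcal/mol at B3LYP/6-31G(d), 19.4 kcal/mol at M06-2X/6-31G(d), 17.9 kcal/mol at PBE0-D3(BJ)/def2-SVP and 20.5 kcal/mol at ωB97M-V/def2-TZVP.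

How far does each of the other levels stand from the level that supplied the geometries? For the first of them, going from B3LYP-D3(BJ)/def2-SVP to B3LYP/6-31G(d)//B3LYP-D3(BJ)/def2-SVP, in electronic energy in the gas phase, moves the barrier, counted from the complex of the two partners, by 0.7 kcal/mol: the two values count as about the same. Next, going from B3LYP-D3(BJ)/def2-SVP to M06-2X/6-31G(d)//B3LYP-D3(BJ)/def2-SVP, in electronic energy in the gas phase, lowers the barrier, counted from the complex of the two partners, by 1.3 kcal/mol. For the last of the three, going from B3LYP-D3(BJ)/def2-SVP to PBE0-D3(BJ)/def2-SVP//B3LYP-D3(BJ)/def2-SVP, in electronic energy in the gas phase, lowers the barrier, counted from the complex of the two partners, by 2.8 kcal/mol.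

Where does the step lead, once the ring has closed? The path ends with a reaction energy that comes to -36.8 kcal/mol in electronic energy between the minima at the two ends of the path at B3LYP-D3(BJ)/def2-SVP in the gas phase. The same path shows a reaction energy that comes to -42.9 kcal/mol in electronic energy between the minima at the two ends of the path at ωB97M-V/def2-TZVP//B3LYP-D3(BJ)/def2-SVP in the gas phase.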